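Read from the drawing, the reaction `CC(=O)c1ccc([C:7]#[N+:9][CH-:2][C:1](C)=[CH2:3])cc1>>CC(=O)c1ccc([C:7]2=[N:9][CH:2]=[C:1](C)[CH2:3]2)cc1` has a para-acetylphenyl group on C7, a methyl group on C1, one hydrogen on C2 and two hydrogens on the terminal carbon C3.

As drawn, from left to right, this step is a 1,5-electrocyclisation of a C-vinyl nitrile ylide.

On the left stands `[CH2:3]=[C:1](C)[CH-:2][N+:9]#[C:7]c1ccc(C(C)=O)cc1`, a single open-chain molecule apart from its benzene ring. Its atoms C7, N9, C2, C1 and C3 form an unbranched chain in that order, with C7 and N9 joined by a triple bond and C1 and C3 by a double bond. The drawing gives this molecule two formal charges, a plus on N9 and a minus on C2. On the right stands `CC(=O)c1ccc([C:7]2=[N:9][CH:2]=[C:1](C)[CH2:3]2)cc1`, a neutral molecule that contains a five-membered ring with one nitrogen in addition to the benzene ring. The two ends of the chain are the atoms that become bonded: C7-C3 is the one new bond, a single bond, and it closes that ring. The drawing shows no pair of atoms coming apart; what is lost is bond multiplicity. C7-N9 is a triple bond on the left and a double bond on the right. C1-C3 drops to a single bond, and C2-C1 rises to a double bond. Counted as bond lines among these five atoms, each side has seven.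

Each reaction energy is the difference between the reactant and the product, each at its lowest located minimum: what the product side has, less what the reactant side has; a single level serves throughout, B3LYP-D3(BJ)/def2-SVP in the gas phase, for geometries and harmonic frequencies too; in this class one molecule becomes another. This step's reaction energy is -43.4 kcal/mol in electronic energy and -41.5 kcal/mol with zero-point energy: a correction of +1.9 kcal/mol. Zero-point energy is what vibrations hold even at absolute zero; the number of molecules stays the same, so no free motion is traded for vibration: the correction comes from vibrations that have grown stiffer or softer. Across all classes, over 14,077 computed steps in which one molecule becomes another (none larger than 26 non-hydrogen atoms), the middle one of the corrections is 0.0 kcal/mol; four in five stay between -0.9 kcal/mol and +1.8 kcal/mol; where no class is known, nothing is added to the electronic reaction energy; keep a margin of 1.8 kcal/mol. For the 99 steps counted in this class alone the correction has a median of +1.9 kcal/mol and spans +1.6 kcal/mol to +2.1 kcal/mol in four cases of five; this step lies inside that range. For a further step of the class: add 1.9 kcal/mol to its electronic reaction energy to obtain the one with zero-point energy; margin 0.3 kcal/mol, that range's farthest reach from its median; the two margins come from how far the corrections scatter; the error of the level itself is in neither. Here the rule by the count of molecules leaves -43.4 kcal/mol as it stands, and the calculation gives -41.5 kcal/mol: a gap of 1.9 kcal/mol, outside that rule's margin of 1.8 kcal/mol. With the class's median, -43.4 kcal/mol plus 1.9 kcal/mol, the estimate for this step, -41.5 kcal/mol, meets the computed value to the tenth; on this step the class's rule is the closer of the two. B3LYP-D3(BJ)/def2-SVP puts this step's electronic reaction energy too high: on the same geometries ωB97M-V/def2-TZVP gives -51.0 kcal/mol.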